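Two bonds have to break in `COC[C:7]1=[CH:3][CH2:8][S:5](=O)(=O)[C@H:4]1C>>COC/[C:7]([CH:3]=[CH2:8])=[CH:4]\C.O=[S:5]=O`: C8-S5 and C4-S5, the two links that hold S5 in the ring. Nothing new has to be joined, and the four carbons C8, C3, C7 and C4 stay in one chain. What changes along that chain is the order of its bonds: C8-C3 rises to a double bond, C7-C4 rises to a double bond, and C3-C7 drops to a single bond. The reactant is a five-membered ring of S5 and these four carbons, with two oxygens on S5, a methyl group on C4 and a methoxymethyl group on C7. S5 leaves with both of its oxygens. The step drawn here, read from left to right, is a cheletropic loss of sulfur dioxide from a 3-sulfolene to a diene.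

What is open can be put plainly. How far above the reactant does the saddle point of this change lie, what separates the two sides of the reaction, and how far do those numbers differ from one level to the next? The saddle point and the minima on both sides were optimised at B3LYP-D3(BJ)/def2-SVP. Every other level in this discussion is a single point on those optimised structures.

Energies are given in electronic energy at B3LYP-D3(BJ)/def2-SVP in the gas phase, unless something else is named, and a barrier is counted from the reactant at its lowest located minimum. The climb to the saddle point comes out as a 19.6 kcal/mol barrier in electronic energy above the reactant at its lowest located minimum at B3LYP-D3(BJ)/def2-SVP in the gas phase. The loss of sulfur dioxide as a whole carries a 12.0 kcal/mol reaction energy in electronic energy between the separate, relaxed molecules of the two sides at B3LYP-D3(BJ)/def2-SVP in the gas phase.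

Two further levels remain, which share their functional and differ in basis set. What does the saddle point cost at each of them, and what does the reaction energy come to?

The first of these assigns the saddle point a 28.9 kcal/mol barrier in electronic energy above the reactant at its lowest located minimum at M06-2X/6-311+G(d,p)//B3LYP-D3(BJ)/def2-SVP in the gas phase. For the step as a whole it assigns a 17.3 kcal/mol reaction energy in electronic energy between the separate, relaxed molecules of the two sides at M06-2X/6-311+G(d,p)//B3LYP-D3(BJ)/def2-SVP in the gas phase. Set against B3LYP-D3(BJ)/def2-SVP, M06-2X/6-311+G(d,p)//B3LYP-D3(BJ)/def2-SVP raises the barrier, counted from the reactant at its lowest located minimum, by 9.3 kcal/mol, both in electronic energy in the gas phase.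

The second of the pair assigns the saddle point a 32.2 kcal/mol barrier in electronic energy above the reactant at its lowest located minimum at M06-2X/def2-TZVP//B3LYP-D3(BJ)/def2-SVP in the gas phase. Its figure for the step as a whole is a 19.6 kcal/mol reaction energy in electronic energy between the separate, relaxed molecules of the two sides at M06-2X/def2-TZVP//B3LYP-D3(BJ)/def2-SVP in the gas phase. Set against B3LYP-D3(BJ)/def2-SVP, M06-2X/def2-TZVP//B3LYP-D3(BJ)/def2-SVP raises the barrier, counted from the reactant at its lowest located minimum, by 12.6 kcal/mol, both in electronic energy in the gas phase.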